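`CC(C)(C)/[C:9](=[CH:5]/[O:3][C:1](C)=O)[C:7](C)=[O:2]>>CC(C)(C)/[C:9]([CH:5]=[O:3])=[C:7](\C)[O:2][C:1](C)=O`

`CC(C)C/[C:9](=[CH:5]/[O:3][C:1](C)=O)[C:7](C)=[O:2]>>CC(C)C/[C:9]([CH:5]=[O:3])=[C:7](\C)[O:2][C:1](C)=O`

One class holds both reactions shown: taken from left to right as drawn, either one is a 1,5-shift of an acyl group between the two oxygens of an enol ester of a 1,3-dicarbonyl compound.

Both members share the acetyl group built on C1 and the chain of atoms O3, C5, C9, C7 and O2, with a methyl group on C7. The left-hand side of each reaction is an enol ester that carries the acetyl group on O3 and a methyl ketone, C7 with O2, on C9. The right-hand side is an enol ester that carries the acetyl group on O2 and an aldehyde, C5 with O3, on C9. The right-hand side has the new bond O2-C1, and O3-C1 is lost. C7-C9 rises to a double bond, C5-O3 rises to a double bond, O2-C7 drops to a single bond, and C9-C5 drops to a single bond. The one group changed is the group on C9: a tert-butyl group in the tert-butyl member, an isobutyl group in the isobutyl member. The tert-butyl group is attached through a quaternary carbon, the isobutyl group through a methylene carbon. On both sides of each reaction the group stands on C9, an atom whose bonds to C5 and C7 change. From C9, O2 and O3 each lie two bonds away on both sides, and C1 lies three bonds away, through O3 on the left-hand side and through O2 on the right-hand side.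

Either member's reaction energy is a difference between the reactant and the product, each at its lowest located minimum: right-hand side less left-hand side; structures are not part of the comparison: reactants and products are the gas-phase ones in both media; the reaction energies compared are electronic ones, from the single level B3LYP-D3(BJ)/def2-SVP; a difference of 1.0 kcal/mol or less is too close to call; above that, the lower reaction energy is the more negative or less positive one. Taken in the gas phase, the reaction energy is 8.1 kcal/mol in the tert-butyl member's case and 3.1 kcal/mol in the isobutyl member's: the isobutyl member is lower in reaction energy by 5.0 kcal/mol. In a conductor-like polarizable continuum model of toluene the tert-butyl member shows a reaction energy of 7.9 kcal/mol, the isobutyl member one of 3.4 kcal/mol, so that the isobutyl member lies 4.5 kcal/mol lower. Run the isobutyl member's reaction forwards and the tert-butyl member's backwards, on paper: the energy of that exchange is the isobutyl member's reaction energy less the tert-butyl member's. Between the gas phase and the conductor-like model of toluene the shifts in reaction energy are -0.2 kcal/mol for the tert-butyl member, +0.3 kcal/mol for the isobutyl member; the difference between the two changes by 0.5 kcal/mol, from -5.0 kcal/mol to -4.5 kcal/mol. In this class, where 292 pairs of 222 reactions are counted, a reaction energy shifts by 0.1 kcal/mol in the median, a difference by 0.2 kcal/mol (sizes only); eight in ten differences change by 0.4 kcal/mol at most; ranking is possible in the gas phase for 76 pairs: in the conductor-like model of toluene the ranking comes out the same in 63, opposite in none, too close to call in 13; that count includes this pair. For one more pair from the class, take the difference in the conductor-like model of toluene to be its value in the gas phase: within 0.4 kcal/mol of that value eight times out of ten; of the 76 ranked pairs the ranking survives in 63; single reaction energies are shifted no more than differences in this class: 0.1 kcal/mol against 0.2 kcal/mol in the median; what is measured is the change of medium, not the error of the continuum model. Carried over unchanged, this pair's difference would be off by 0.5 kcal/mol, outside the 0.4 kcal/mol allowed; the isobutyl member stays the lower member, in the gas phase and in the conductor-like model of toluene.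

How often such an estimate holds was counted on some computed cases of the class; for further cases it may hold less often.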